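`C[C:3](=[CH2:5])[CH-:4][N+:8]#[C:9]c1cccc(F)c1`

Is C9-C5 the bond to make, and does any bond have to break? Read it off the reaction as drawn: `C[C:3](=[CH2:5])[CH-:4][N+:8]#[C:9]c1cccc(F)c1>>C[C:3]1=[CH:4][N:8]=[C:9](c2cccc(F)c2)[CH2:5]1`.

The step drawn here, read from left to right, is a 1,5-electrocyclisation of a C-vinyl nitrile ylide.

On the left you have an open chain running C5, C3, C4, N8, C9, with a negative formal charge on C4 and a positive one on N8. C5 is double-bonded to C3, and N8 is triple-bonded to C9. On the right you have a neutral molecule with a five-membered ring made up of C3, C4, N8, C9 and C5, and one of these ring atoms is nitrogen. What is new there? C9-C5 forms and closes the ring. What is gone? As drawn, no bond breaks. Which bonds change their drawn multiplicity? C3-C5 drops to a single bond, C4-C3 rises to a double bond, and C9-N8 goes from triple to double. And what sits at the two carbons of the new bond? C5 is a methylene end with two hydrogens, and C9 bears a phenyl ring with a fluorine meta to the point of attachment. Of the other two ring carbons, C3 bears a methyl group and C4 bears one hydrogen.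

Each reaction energy is taken between the reactant and the product, each at its lowest located minimum; the energies are electronic, in the gas phase; the geometries come from B3LYP-D3(BJ)/def2-SVP and stay the same at both levels. From B3LYP-D3(BJ)/def2-SVP to B3LYP-D3(BJ)/def2-TZVP this step's reaction energy goes from -43.0 kcal/mol to -41.1 kcal/mol: a shift of +1.9 kcal/mol. Over 99 counted steps of this class, shifts run from +0.6 kcal/mol to +1.9 kcal/mol in eight cases of ten, with a median of +1.2 kcal/mol; this step is among those counted and lies at the upper end of that span. On a further step of the class, add 1.2 kcal/mol to the value at B3LYP-D3(BJ)/def2-SVP, and the result estimates that step's reaction energy at B3LYP-D3(BJ)/def2-TZVP, give or take 0.7 kcal/mol (how far that span reaches from its median); the margin is on the shift between the two levels alone, not on how accurate either level is. This step by the rule: -43.0 kcal/mol plus 1.2 kcal/mol comes to -41.8 kcal/mol; the value computed at B3LYP-D3(BJ)/def2-TZVP is -41.1 kcal/mol; the two values lie 0.7 kcal/mol apart, inside the margin. This step's reaction energy is better taken from ωB97M-V/def2-TZVP, which on the same geometries gives -50.4 kcal/mol.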